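What does the drawing fix, before any energy is asked for? The step is `COC(=O)[C:4]1=[CH:2][C@@H:7]2C[C@H](Br)[C@H:9]1[O:5][C:6]2=O>>COC(=O)[C:4]1=[CH:9][C@@H](Br)C[CH:7]=[CH:2]1.O=[C:6]=[O:5]`. The ester group stands on C4, and C4 is double-bonded to C2 and single-bonded to C9. C9 carries the ring oxygen O5, and its third carbon-side neighbour carries the bromine. C7 carries the lactone carbonyl carbon C6, and a methylene links C7 to the bromine-bearing carbon.

The step drawn here, read from left to right, is a retro-Diels-Alder loss of carbon dioxide from the bicyclic adduct of a 2-pyrone and an alkene.

Which bonds have to change? C7-C6 and C9-O5 break, and C6 and O5 leave as carbon dioxide. O5-C6 rises to a double bond. C2-C4 drops to a single bond, while C4-C9 and C7-C2 each rise to a double bond.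

What could one say of the energies from this alone? The forecaster reasoned that the ester group would end up conjugated with the new diene. It reasoned that this conjugation would trim the cost of the transition state. The forecaster judged that the loss of carbon dioxide would need heating, though nothing harsh. Trading two sigma bonds for two pi bonds should normally cost energy. The forecaster argued that opening the bridged skeleton and the exceptional stability of carbon dioxide would outweigh that cost. It concluded that the step would be downhill even in electronic energy.

How high is the saddle point, then? A number needs its terms fixed: unless the sentence names something else, read every energy as electronic energy at ωB97M-V/def2-TZVP on geometries from B3LYP-D3(BJ)/def2-SVP in the gas phase and every barrier as measured from the reactant at its lowest located minimum. The calculation arrives at a barrier of 38.4 kcal/mol in electronic energy above the reactant at its lowest located minimum at ωB97M-V/def2-TZVP//B3LYP-D3(BJ)/def2-SVP in the gas phase. The blind forecast of 30.0 kcal/mol for the barrier in electronic energy above the reactant at its lowest located minimum at ωB97M-V/def2-TZVP//B3LYP-D3(BJ)/def2-SVP in the gas phase came out 8.4 kcal/mol too low.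

Counted from where? Taken from the path's own starting point, the same saddle point has a barrier of 38.3 kcal/mol in electronic energy above the minimum at the reactant end of the path at ωB97M-V/def2-TZVP//B3LYP-D3(BJ)/def2-SVP in the gas phase.

Is the figure tied to its level of theory? Keeping the structures of the saddle point and of the minima on both sides as B3LYP-D3(BJ)/def2-SVP gave them, the barrier in electronic energy above the reactant at its lowest located minimum in the gas phase is 31.3 kcal/mol at B3LYP-D3(BJ)/def2-SVP, 29.9 kcal/mol at B3LYP/6-31G(d), 38.9 kcal/mol at M06-2X/def2-TZVP, 34.7 kcal/mol at PBE0-D3(BJ)/def2-TZVP and 38.4 kcal/mol at ωB97M-V/def2-TZVP. How far does each level stand from the one that supplied the geometries? In electronic energy in the gas phase, the change from B3LYP-D3(BJ)/def2-SVP to M06-2X/def2-TZVP//B3LYP-D3(BJ)/def2-SVP raises the barrier, counted from the reactant at its lowest located minimum, by 7.6 kcal/mol. In electronic energy in the gas phase, the change from B3LYP-D3(BJ)/def2-SVP to PBE0-D3(BJ)/def2-TZVP//B3LYP-D3(BJ)/def2-SVP raises the barrier, counted from the reactant at its lowest located minimum, by 3.4 kcal/mol, and in electronic energy in the gas phase, the change from B3LYP-D3(BJ)/def2-SVP to B3LYP/6-31G(d)//B3LYP-D3(BJ)/def2-SVP lowers the barrier, counted from the reactant at its lowest located minimum, by 1.4 kcal/mol.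

Does a surrounding medium move the barrier? Going from the gas phase to a conductor-like polarizable continuum model of acetonitrile at B3LYP-D3(BJ)/def2-SVP, in electronic energy, moves the barrier, counted from the reactant at its lowest located minimum, by 0.5 kcal/mol: the two values count as about the same, and going from the gas phase to the SMD (solvation model based on density) continuum model of acetonitrile at B3LYP-D3(BJ)/def2-SVP, in electronic energy, moves the barrier, counted from the reactant at its lowest located minimum, by 0.4 kcal/mol: the two values count as about the same. For the other solvent, going from the gas phase to a conductor-like polarizable continuum model of toluene at B3LYP-D3(BJ)/def2-SVP, in electronic energy, moves the barrier, counted from the reactant at its lowest located minimum, by 0.3 kcal/mol: the two values count as about the same, and going from the gas phase to the SMD (solvation model based on density) continuum model of toluene at B3LYP-D3(BJ)/def2-SVP, in electronic energy, moves the barrier, counted from the reactant at its lowest located minimum, by 0.3 kcal/mol: the two values count as about the same.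

Where does the step lead? The step shows a reaction energy of -7.6 kcal/mol in electronic energy between the minima at the two ends of the path at ωB97M-V/def2-TZVP//B3LYP-D3(BJ)/def2-SVP in the gas phase. It also carries a reaction energy of -11.5 kcal/mol in electronic energy between the minima at the two ends of the path at B3LYP-D3(BJ)/def2-SVP in the gas phase. Then comes a reaction energy of -3.6 kcal/mol in electronic energy between the separate, relaxed molecules of the two sides at ωB97M-V/def2-TZVP//B3LYP-D3(BJ)/def2-SVP in the gas phase. The blind forecast of -14.0 kcal/mol for the reaction energy in electronic energy between the separate, relaxed molecules of the two sides at ωB97M-V/def2-TZVP//B3LYP-D3(BJ)/def2-SVP in the gas phase came out 10.4 kcal/mol too low.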